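A: Take the step as drawn, `O=C/[CH:7]=[CH:1]/[CH:5]=[CH:8]/CCCC[CH:9]=[CH2:3]>>O=C[C@@H:7]1[CH2:3][C@H:9]2CCCC[C@@H:8]2[CH:5]=[CH:1]1`. The carbonyl group sits on C7, which is joined to C1, and C1 is joined to C5 and on to C8. C8 carries a tether of four methylene groups that ends at C9, and C3 is a bare methylene end on C9.

B: Which bonds must change to reach the product?

A: C8-C9 forms, and C7-C3 forms. C5-C1 rises to a double bond. C8-C5 drops to a single bond, C1-C7 drops to a single bond, C9-C3 drops to a single bond. The product has two six-membered rings that share C8-C9, and the carbonyl group still sits on C7, now a ring atom bonded to C3 and C1.

B: What do we call the step?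

A: As drawn, from left to right, this step is an intramolecular Diels-Alder reaction.

B: And where does the saddle point come from?

A: The saddle point and the minima on both sides were optimised at B3LYP-D3(BJ)/def2-SVP, in the gas phase, and each other level is a single point on those structures. At that saddle point the ring fusion is trans, and the carbonyl group on C7 is s-trans.

B: Two questions, then. How high is the barrier at each level, and what reaction energy goes with it?

A: Unless the sentence names something else, read every energy as electronic energy at B3LYP-D3(BJ)/def2-SVP in the gas phase and every barrier as measured from the reactant at its lowest located minimum. The step then has a barrier of 23.6 kcal/mol in electronic energy above the reactant at its lowest located minimum at B3LYP-D3(BJ)/def2-SVP in the gas phase.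

B: And a single point at B3LYP/6-31G(d)?

A: Here the calculation arrives at a barrier of 31.3 kcal/mol in electronic energy above the reactant at its lowest located minimum at B3LYP/6-31G(d)//B3LYP-D3(BJ)/def2-SVP in the gas phase.

B: And at ωB97X-D/def2-SVP?

A: On the same geometries the calculation returns a barrier of 26.9 kcal/mol in electronic energy above the reactant at its lowest located minimum at ωB97X-D/def2-SVP//B3LYP-D3(BJ)/def2-SVP in the gas phase.

B: Now the reaction energies, in the same order of levels.

A: First stands a reaction energy that comes to -36.3 kcal/mol in electronic energy between the reactant and the product, each at its lowest located minimum at B3LYP-D3(BJ)/def2-SVP in the gas phase. Next comes a reaction energy that comes to -28.8 kcal/mol in electronic energy between the reactant and the product, each at its lowest located minimum at B3LYP/6-31G(d)//B3LYP-D3(BJ)/def2-SVP in the gas phase. Then comes a reaction energy that comes to -45.4 kcal/mol in electronic energy between the reactant and the product, each at its lowest located minimum at ωB97X-D/def2-SVP//B3LYP-D3(BJ)/def2-SVP in the gas phase.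

B: Back to the barriers. How far does each single point lie from the barrier at the level of the geometry?

A: Set against B3LYP-D3(BJ)/def2-SVP, B3LYP/6-31G(d)//B3LYP-D3(BJ)/def2-SVP raises the barrier, counted from the reactant at its lowest located minimum, by 7.7 kcal/mol; both barriers are in electronic energy in the gas phase.

B: And for ωB97X-D/def2-SVP?

A: Set against B3LYP-D3(BJ)/def2-SVP, ωB97X-D/def2-SVP//B3LYP-D3(BJ)/def2-SVP raises the barrier, counted from the reactant at its lowest located minimum, by 3.3 kcal/mol; both barriers are in electronic energy in the gas phase. Outside that comparison, ωB97M-V/def2-TZVP, which benchmarks usually find more accurate, gives this step a barrier of 28.6 kcal/mol and a reaction energy of -39.8 kcal/mol on the same geometries.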